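How high is the barrier of this azide and alkyne step, and how does the figure change with the way it is quoted?

In `Clc1cccc([N:7]=[N+:6]=[N-:8])c1.c1coc([C:1]#[CH:2])n1>>Clc1cccc(-[n:7]2[n:6][n:8][cH:2][c:1]2-c2ncco2)c1`, the azide nitrogen N7 carries the meta-chlorophenyl ring, N6 is the central nitrogen and N8 is the terminal one. The alkyne carbon C1 carries the oxazole ring through the ring carbon between oxygen and nitrogen, and the terminal carbon C2 bears a hydrogen. Two bonds form, N7-C1 and N8-C2. In the drawn product the two rings stand on adjacent atoms of the triazole, N7 and C1.

As drawn, from left to right, this step is a 1,3-dipolar cycloaddition of an azide to an alkyne.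

The forecaster reasoned that the loss of pi bonding and the bending of the linear azide and alkyne would set the barrier. It expected the chlorophenyl group and the oxazole ring to activate the two partners slightly, and it thought that placing the rings on adjacent positions would partly offset this. The forecaster argued that the reaction energy would come from trading two pi bonds for two sigma bonds and from the new triazole ring. It expected conjugation of the triazole with both rings to add a little, and it thought that twisting of the adjacent rings would give some of that back.

What follows is electronic energy at ωB97M-V/def2-TZVP on geometries from B3LYP-D3(BJ)/def2-SVP in the gas phase, with each barrier counted from the separated molecules, wherever nothing else is named. The calculation finds an 18.0 kcal/mol barrier in electronic energy above the separated molecules at ωB97M-V/def2-TZVP//B3LYP-D3(BJ)/def2-SVP in the gas phase. The blind forecast of 21.0 kcal/mol for the barrier in electronic energy above the separated molecules at ωB97M-V/def2-TZVP//B3LYP-D3(BJ)/def2-SVP in the gas phase was 3.0 kcal/mol too high.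

The answer now passes through the kinds of energy. Zero-point energy brings an 18.5 kcal/mol barrier in electronic energy with zero-point energy above the separated molecules at ωB97M-V/def2-TZVP//B3LYP-D3(BJ)/def2-SVP in the gas phase. Enthalpy yields an 18.2 kcal/mol barrier in enthalpy above the separated molecules at ωB97M-V/def2-TZVP//B3LYP-D3(BJ)/def2-SVP in the gas phase. The step to free energy brings a 30.9 kcal/mol barrier in free energy (harmonic, 1 atm) above the separated molecules at ωB97M-V/def2-TZVP//B3LYP-D3(BJ)/def2-SVP in the gas phase. The treatment of low modes then gives a 32.3 kcal/mol barrier in free energy (low modes after Grimme, 1 atm) above the separated molecules at ωB97M-V/def2-TZVP//B3LYP-D3(BJ)/def2-SVP in the gas phase. The standard state of a free energy for dissolved molecules is the reference concentration at which each species is counted, unit molarity in place of unit pressure of gas. A change of standard state brings a 29.0 kcal/mol barrier in free energy (harmonic, 1 M) above the separated molecules at ωB97M-V/def2-TZVP//B3LYP-D3(BJ)/def2-SVP in the gas phase. Its counterpart for the treatment of low modes is a 30.5 kcal/mol barrier in free energy (low modes after Grimme, 1 M) above the separated molecules at ωB97M-V/def2-TZVP//B3LYP-D3(BJ)/def2-SVP in the gas phase.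

The next question concerns the level of theory on unchanged structures. With the saddle point and the minima on both sides kept as optimised at B3LYP-D3(BJ)/def2-SVP, the barrier in electronic energy above the separated molecules in the gas phase comes to 11.8 kcal/mol at B3LYP-D3(BJ)/def2-SVP, 16.2 kcal/mol at ωB97X-D/def2-SVP, 20.0 kcal/mol at ωB97X-D/def2-TZVP and 18.0 kcal/mol at ωB97M-V/def2-TZVP. Each of the first two changes can be stated as a shift. From B3LYP-D3(BJ)/def2-SVP to ωB97X-D/def2-SVP//B3LYP-D3(BJ)/def2-SVP the barrier, counted from the separated molecules, rises by 4.4 kcal/mol; both barriers are in electronic energy in the gas phase. From B3LYP-D3(BJ)/def2-SVP to ωB97X-D/def2-TZVP//B3LYP-D3(BJ)/def2-SVP the barrier, counted from the separated molecules, rises by 8.2 kcal/mol; both barriers are in electronic energy in the gas phase.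

Solvent models come last. At B3LYP-D3(BJ)/def2-SVP, in electronic energy, a conductor-like polarizable continuum model of acetonitrile in place of the gas phase raises the barrier, counted from the separated molecules, by 1.9 kcal/mol. A second model of the same solvent comes next: at B3LYP-D3(BJ)/def2-SVP, in electronic energy, the SMD (solvation model based on density) continuum model of acetonitrile in place of the gas phase moves the barrier, counted from the separated molecules, by 0.8 kcal/mol: the two values count as about the same. A different solvent completes the series: at B3LYP-D3(BJ)/def2-SVP, in electronic energy, the SMD (solvation model based on density) continuum model of toluene in place of the gas phase moves the barrier, counted from the separated molecules, by 0.1 kcal/mol: the two values count as about the same.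

The step leads to the triazole. The path closes with a reaction energy that comes to -65.6 kcal/mol in electronic energy between the minima at the two ends of the path at ωB97M-V/def2-TZVP//B3LYP-D3(BJ)/def2-SVP in the gas phase. The geometry's own level yields a reaction energy that comes to -63.1 kcal/mol in electronic energy between the minima at the two ends of the path at B3LYP-D3(BJ)/def2-SVP in the gas phase. The step also shows a reaction energy that comes to -72.5 kcal/mol in electronic energy between the separate, relaxed molecules of the two sides at ωB97M-V/def2-TZVP//B3LYP-D3(BJ)/def2-SVP in the gas phase. The blind forecast of -52.0 kcal/mol for the reaction energy in electronic energy between the separate, relaxed molecules of the two sides at ωB97M-V/def2-TZVP//B3LYP-D3(BJ)/def2-SVP in the gas phase was 20.5 kcal/mol too high.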